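In `C=C[N:1]=[N+:4]=[N-:8].CC[C:6](C)=[CH2:5]>>C=C[N:1]1[N:4]=[N:8][C@:6](C)(CC)[CH2:5]1`, the bonds to be made are N1-C5 and N8-C6, and no bond is broken outright: N1-N4 and C5-C6 each drop to a single bond. As drawn, from left to right, this step is a 1,3-dipolar cycloaddition of an azide to an alkene.

One molecule, `C=C[N:1]=[N+:4]=[N-:8]`, is vinyl azide. Its three nitrogen atoms form an open chain in the order N1, N4, N8. N1 carries the vinyl group and is joined to N4 by a double bond. N4 is the middle atom of the chain and bears the formal positive charge. N8 is the end of the chain, bears the formal negative charge and carries no substituent. The N4-N8 link is drawn as a double bond on both sides of the reaction.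

The other molecule, `[CH2:5]=[C:6](C)CC`, is an alkene with two different ends to its C5-C6 double bond. C5 is a methylene end with two hydrogens. C6 carries a methyl group and an ethyl group and has no hydrogen.

The labels pair the ends of the two molecules: N1, the nitrogen with the vinyl group, is bonded to the methylene carbon C5, and N8, the bare nitrogen, is bonded to C6, the carbon with the two alkyl groups. N4 gains no bond to carbon. The vinyl group, the methyl group and the ethyl group appear in none of the bond changes and are drawn alike on both sides.

What is new in the product, `C=C[N:1]1[CH2:5][C@@:6](C)(CC)[N:8]=[N:4]1`, is a ring closed through N1, N4, N8, C6 and C5, drawn with no formal charges. N1 now bears three single bonds, and C6 bears four different neighbours, with one configuration drawn at this new stereocentre.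

In this class two molecules meet at the saddle point; level, geometries and harmonic frequencies: B3LYP-D3(BJ)/def2-SVP; ideal gases, 298.15 K, 1 atm each; barriers count from the separated molecules. A Gibbs free energy of activation adds to the electronic barrier the changes in zero-point energy, thermal enthalpy and, times minus the temperature, entropy. This reaction's barrier: 15.1 kcal/mol in electronic energy, 28.0 kcal/mol in free energy; the correction is +12.9 kcal/mol. By itself the entropy term is +12.4 kcal/mol: two molecules that moved freely are one unit at the saddle point, and that motion is now vibration. 470 reactions counted for the class: a median correction of +13.9 kcal/mol, four in five between +12.9 kcal/mol and +15.1 kcal/mol; here it lies at the lower end of that range. For a further reaction of the class: its electronic barrier plus 13.9 kcal/mol, margin 1.2 kcal/mol: enough in at least four of five counted reactions. Here: 15.1 kcal/mol plus 13.9 kcal/mol makes 29.0 kcal/mol, against 28.0 kcal/mol computed: 1.0 kcal/mol apart, inside the margin.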